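Consider the rearrangement `[H]/N=[C:8]1\[NH:9][C:1]1(C=C)[CH2:7]C>>[H]/N=[C:8](/[C:1](C=C)=[N:9]\[H])[CH2:7]C`, in which a three-membered ring bearing an exocyclic imine gives an open chain with two imine groups. How high is the barrier, and what is the reaction energy? On the convention in which both are wanted: barriers are counted from the reactant as the data set optimised it on its own; unless something else is named they are given in electronic energy, in the gas phase, at B3LYP-D3/TZVP. The RGD1 data set gives the energies, at B3LYP-D3/TZVP; ours, on the set's geometries, are the bond orders and charges, at B3LYP-D3(BJ)/def2-SVP; the set assigned the saddle point to this reaction with a trained classifier, and it reports no path followed from it at a DFT level. The data set lists this step in the opposite direction: the side told here as the reactant is the one that it lists as the product, and the barrier told here is counted from the data set's own energies of the saddle point and of that side.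

The solution begins with the drawn structures. In the reactant `[H]/N=[C:8]1\[NH:9][C:1]1(C=C)[CH2:7]C`, the atoms C1, C8 and N9 make up a three-membered ring. C8 carries the exocyclic imine nitrogen. C1 carries a vinyl group and an ethyl group, and the methylene carbon of that ethyl group is C7. N9 bears one hydrogen. In the product `[H]/N=[C:8](/[C:1](C=C)=[N:9]\[H])[CH2:7]C` the ring is gone. C1 and C8 remain bonded to each other, each is now an imine carbon, and the ethyl group is attached to C8.

Setting the two pictures side by side gives the list of changes. C8-N9 breaks, and that opens the ring. C7-C1 breaks and C7-C8 forms, so the ethyl group changes its attachment between two neighbouring carbons. C1-N9 rises to a double bond. The atoms C1, C7, C8 and N9 are the ones involved, and at the saddle point they form a ring of four atoms.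

Three questions remain open for a solver. How far has each changing bond come at the saddle point? Where does the migrating carbon stand between its two partners? And how high is the barrier?

For the bond analysis, the bond orders are of Wiberg's kind, in the IAO basis and the charges are IAO charges, at B3LYP-D3(BJ)/def2-SVP on the data set's geometries. The ring-opening bond is taken up to begin with: C8-N9 has made 81% of its change in bond order at the transition state. For the two bonds of the migrating carbon, C7-C1 has made 48% of its change in bond order, and C7-C8 has made 25% of its change in bond order. Comparing the ring opening with the bond made to the ethyl group, C8-N9 is further along than C7-C8 at the transition state. The bond between the ring carbon and the nitrogen shows a bond order of 1.39 for C1-N9 at the transition state. Averaged over the list, the three forming and breaking bonds have made 51% of their change in bond order on average, and the saddle point is central.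

The position of C7 is a matter of distances. The calculation gives lengths of 1.87 Å for C7-C1 and 2.42 Å for C8-N9 and 2.23 Å for C7-C8 at the transition state. What charge does the migrating carbon carry there, and what charge the nitrogen released from C8? The analysis assigns a charge of -0.25 e on C7 and a charge of -0.63 e on N9.

The energies come next. For the climb the calculation gives a barrier of 59.6 kcal/mol in electronic energy at B3LYP-D3/TZVP in the gas phase (above the reactant as the data set optimised it on its own). Between the two sides it gives a reaction energy in electronic energy at B3LYP-D3/TZVP in the gas phase (between the molecules of the two sides, each as the data set optimised it on its own) that comes to -23.3 kcal/mol. For the way back it gives a reverse barrier of 83.0 kcal/mol in electronic energy at B3LYP-D3/TZVP in the gas phase (above the product as the data set optimised it on its own).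

In short: a barrier of 59.6 kcal/mol in electronic energy at B3LYP-D3/TZVP in the gas phase (above the reactant as the data set optimised it on its own); a reaction energy of -23.3 kcal/mol in electronic energy at B3LYP-D3/TZVP in the gas phase (between the molecules of the two sides, each as the data set optimised it on its own).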